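Let us put the molecule on the board: `COc1cccc(-c2cc[c:6]([N+:2]#[C-:7])cc2)c1`. Two six-membered rings are joined by a single bond. One ring carries a methoxy group, meta to that link. The other ring carries C6 para to the link, and on C6 sits N2. N2 has a formal plus charge and is triply bonded to C7, the terminal carbon, which has a formal minus charge. So the reacting atoms are three in a row, C6, N2 and C7, and the neighbours of C6 in its ring are two carbons that each bear a hydrogen.

Now we draw the other side: `COc1cccc(-c2cc[c:6]([C:7]#[N:2])cc2)c1`. Here C7 stands on C6, N2 is the terminal atom, and the formal charges are gone. A triple bond is drawn between the same two atoms as before. Both rings and the methoxy group are drawn the same on the two sides, and none of their bonds is on our list of changes. That list has two entries: C6-C7 forms and C6-N2 breaks.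

As drawn, from left to right, this step is a rearrangement of an isocyanide to a nitrile.

So what do we want to know? Where along the path does the transition state lie? How high is it? And do C6-C7 and C6-N2 change together or one after the other?

We need two conventions on the board. What follows is electronic energy at B3LYP-D3(BJ)/def2-SVP in the gas phase wherever nothing else is named, with each barrier counted from the minimum at the reactant end of the path. Alongside that, by bond order is meant the Wiberg bond order in the IAO basis.

Our first stop is C6 and its two partners: where do C7 and N2 stand? In the calculation, at 3% of the stretch of the path in which the bonds change the electronic energy at B3LYP-D3(BJ)/def2-SVP in the gas phase is 20.2 kcal/mol above the minimum at the reactant end of the path, with C6-C7 at 2.27 Å (bond order 0.05), C6-N2 at 1.43 Å (0.96).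

Now we move along the path and put the same question to the same two atoms. On the computed path, at 64% of that stretch the energy is 42.0 kcal/mol, with C6-C7 at 1.63 Å (bond order 0.70), C6-N2 at 1.79 Å (0.44).

At 64% of that stretch the path is not yet at its end: the energy there lies 61.4 kcal/mol above the minimum at the product end of the path. The step has a -19.4 kcal/mol reaction energy in electronic energy between the minima at the two ends of the path at B3LYP-D3(BJ)/def2-SVP in the gas phase.

Where, then, does the transition state lie? The transition state lies at 64% of the stretch of the path in which the bonds change, and judged by how far the bond changes have come, the transition state is late.

How high does the molecule have to go to reach it? The climb comes out as a barrier of 42.0 kcal/mol in electronic energy above the minimum at the reactant end of the path at B3LYP-D3(BJ)/def2-SVP in the gas phase, and beside it stands a barrier of 37.1 kcal/mol in electronic energy above the minimum at the reactant end of the path at ωB97M-V/def2-TZVP//B3LYP-D3(BJ)/def2-SVP in the gas phase.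

That leaves our question on the timing of the two bonds: together, or one after the other? C6-C7 is half changed at 53% of the stretch of the path in which the bonds change, and C6-N2 is half changed at 57% of that stretch.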